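`O=c1o[cH:8][cH:5][cH:1][c:6]1C(F)(F)F.OC[C:7]#[CH:4]`

The trifluoromethyl group sits on C6, and C6 is bonded to the ring carbonyl carbon. C8, at the other side of the ring, carries one hydrogen and is bonded to the ring oxygen. On the alkyne, C7 carries the hydroxymethyl group and C4 is the bare terminal carbon. Written out, the step is `O=c1o[cH:8][cH:5][cH:1][c:6]1C(F)(F)F.OC[C:7]#[CH:4]>>O=C1O[C@H:8]2[CH:5]=[CH:1][C@:6]1(C(F)(F)F)[C:7](CO)=[CH:4]2`. The step drawn here, read from left to right, is a Diels-Alder reaction of a 2-pyrone with an alkyne. Two bonds form, C6-C7 and C8-C4. As drawn, C1-C5 rises to a double bond, while C6-C1 drops to a single bond, C5-C8 drops to a single bond and C7-C4 drops from a triple to a double bond. The hydroxymethyl group stays on C7 and the trifluoromethyl group stays on C6 in the product as drawn, where the ring carbonyl and the ring oxygen form a bridge between C6 and C8.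

From the structures one would expect both new bonds to form in one concerted event, through a single transition state and in one stage. The forecaster reasoned that C8 and C4 were the best matched atoms, and that C6 with C7 joined the two substituted ones. It expected C8-C4 to change before C6-C7. The forecaster argued that the alkyne would have to bend from its linear shape, and that the ring would give up some stabilization on the way up. From these costs it reasoned its way to an estimate of the barrier. It expected the transition state to be central.

For the energies that come next, unless something else is named, an energy here is an electronic energy at B3LYP-D3(BJ)/def2-SVP in the gas phase, and a barrier is counted from the complex of the two partners. Bond orders are Wiberg bond orders in the IAO basis. The atoms to watch are C6 and C7 on one side and C8 and C4 on the other: at 4% of the stretch of the path in which the bonds change the electronic energy at B3LYP-D3(BJ)/def2-SVP in the gas phase is 14.6 kcal/mol above the complex of the two partners, with C6-C7 at 2.75 Å (bond order 0.05), C8-C4 at 2.52 Å (0.07).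

Where does the transition state lie? The transition state comes at 36% of the stretch of the path in which the bonds change. The blind forecast that the transition state would be central does not hold: judged by how far the bond changes have come at the transition state, 34% on average (under 40% early, over 60% late), the transition state is early; the per cent of the stretch says where it lies on the way, which is another measure.

How do the two new bonds change along the path? C8-C4 reaches half of its change at 40% of the stretch of the path in which the bonds change; C6-C7 reaches half of its change at 55% of that stretch. At the transition state, C8-C4 is further along than C6-C7. As for the sequence, the blind forecast that C8-C4 would change before C6-C7 along the path has the numbers leaning for it: they put C8-C4 ahead, though not by enough on every measure for a firm call. On the shape of the path, the forecast that the path would run in one stage holds: along the path the bonds change in one stage.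

How high is the climb to the transition state? One answer from the calculation is a barrier in electronic energy above the complex of the two partners at ωB97M-V/def2-TZVP//B3LYP-D3(BJ)/def2-SVP in the gas phase that comes to 28.1 kcal/mol. The path's own figure is a barrier in electronic energy above the complex of the two partners at B3LYP-D3(BJ)/def2-SVP in the gas phase that comes to 24.6 kcal/mol. The blind forecast of 23.0 kcal/mol for the barrier in electronic energy above the complex of the two partners at B3LYP-D3(BJ)/def2-SVP in the gas phase lies 1.6 kcal/mol under the calculated value and counts as a hit.

Then come C6-C7 and C8-C4 once more: at 99% of the stretch of the path in which the bonds change the electronic energy at B3LYP-D3(BJ)/def2-SVP in the gas phase is 17.9 kcal/mol below the complex of the two partners, with C6-C7 at 1.72 Å (bond order 0.88), C8-C4 at 1.54 Å (0.98). The point at 99% of that stretch is not the path's end: its energy stands 14.3 kcal/mol above the minimum at the product end of the path. The calculation gives a -32.2 kcal/mol reaction energy in electronic energy between the minima at the two ends of the path at B3LYP-D3(BJ)/def2-SVP in the gas phase.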